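`C[C:2](O)=[O:3].N=[C:7]=[NH:5]`

Notes to self, for when I come back to this four-centre addition. Two bonds form in this reaction, C2-N5 and O3-C7. Which other reactions change the same bonds, and what can they tell me about this one before I look at its own numbers?

Structures to start with. The partners are `C[C:2](O)=[O:3]` and `N=[C:7]=[NH:5]`, and the product is `[H]/N=[C:7]1\[O:3][C:2](C)(O)[NH:5]1`. C2 is the acid carbon, drawn with a double bond to O3. C7 is the middle carbon of the second molecule, drawn with a double bond to N5 on one side and to the other nitrogen on the other side. In the product C2 is joined to N5 and O3 is joined to C7, so a ring closes. C2-O3 drops to a single bond, and N5-C7 drops to a single bond as well. The second nitrogen keeps its double bond to C7 and stays outside the ring. C2 keeps its methyl and hydroxyl groups. At the saddle point the reacting atoms C2, O3, C7 and N5 form a ring of four atoms.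

What holds the comparison set together?

What makes these reactions one class: C2-N5 and O3-C7 form, and C2-O3 and N5-C7 change their bond order; two reactant molecules; the RGD1 data set, computed anew at B3LYP-D3(BJ)/def2-SVP. Nothing else is shared by rule. The numbers of the class are counted over the 34 reactions of this class from the RGD1 data set that we have computed anew, each with a path of our own that joins its two ends.

Lengths come next, energies afterwards. How long is the oxygen-carbon contact at the saddle points of the set? The count over them gives a median O3-C7 length of 1.83 Å at the transition states of the class, with a 10th-percentile O3-C7 length of 1.61 Å. For the carbon-nitrogen contact I only have the bottom end of the spread, a 10th-percentile C2-N5 length of 1.54 Å.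

What does the card say for my own case? For the carbon-nitrogen bond, the class card's estimate of 1.94 Å for C2-N5 at the transition state, made without this reaction, came out 0.07 Å too short. For the oxygen-carbon bond, the class card's estimate of 1.84 Å for O3-C7 at the transition state, made without this reaction, came out 0.11 Å too long. The optimised saddle point itself has C2-N5 at 2.01 Å and O3-C7 at 1.73 Å at the transition state. As for where it lies along the path, this is a central transition state.

Now the energies. Convention, so I do not mix things up when rereading: the level is ωB97M-V/def2-TZVP//B3LYP-D3(BJ)/def2-SVP in the gas phase and the energies are given in electronic energy, unless something else is named; a barrier is counted from the complex of the two partners.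

How high do the barriers of the set lie? The anchor is a median barrier of the class of 41.6 kcal/mol in electronic energy above the complex of the two partners. The bottom end of the spread is a 10th-percentile barrier of the class of 26.3 kcal/mol. The matching figure for the two ends of the path is a median reaction energy of the class of 15.1 kcal/mol in electronic energy.

How does the card do for this reaction? On the barrier, the class card's estimate of 41.2 kcal/mol for the barrier in electronic energy above the complex of the two partners at ωB97M-V/def2-TZVP//B3LYP-D3(BJ)/def2-SVP in the gas phase, made without this reaction, came out 2.7 kcal/mol too low. To judge how far to trust such a figure, the number to keep beside it is a mean absolute error of 10.0 kcal/mol for the card's own estimate of the barrier in electronic energy (the median of the other members), each member left out in turn.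

Finally the case itself, which is a calculation and not an estimate. Between reactant complex and ring product it comes out with a reaction energy of 5.3 kcal/mol in electronic energy between the minima at the two ends of the path at ωB97M-V/def2-TZVP//B3LYP-D3(BJ)/def2-SVP in the gas phase. The climb to the four-atom saddle point is a 43.9 kcal/mol barrier in electronic energy above the complex of the two partners at ωB97M-V/def2-TZVP//B3LYP-D3(BJ)/def2-SVP in the gas phase.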